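Take the drawn structure `[c:4]1([n:1](nc([cH:7]1)C)C)-[c:5]1[c:6]2[n:8]c(C#N)cn2c(n[cH:2]1)NC[C@H]1Oc2c(C1)cc(F)cc2`, molecule A, and start at its fluorine atom. That atom sits on a benzene ring fused to a dihydrofuran, and a methylene group leads from the stereocentre of the dihydrofuran to an amino nitrogen. The nitrogen joins a pyrimidine ring, which shares the bond from C6 to a ring nitrogen with an imidazole carrying a cyano group; N8 is the other nitrogen of that imidazole. C5 of the pyrimidine ring, bonded to C2 and C6, carries a pyrazole through C5-C4. Of the four atoms beside the axis of molecule A, C2 bears a hydrogen, C6 belongs to a fused ring, C7 bears a hydrogen and N1 bears a methyl group. A neural network potential named OrbMol v2 supplied both energies and geometries.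

The second structure, `n1(C)c([C@@](c2ccc(Cl)cc2)(c2[cH:9][c:14]3[c:15](-[c:10]4[c:12](C)c(cc[cH:13]4)Cl)[cH:11]c(=O)n(c3cc2)C)OC)cnc1`, molecule B, opens at a chlorophenyl ring on a carbon that also holds a methoxy group and a methylimidazole. That carbon is bonded to the benzene part of a quinolinone, whose nitrogen carries a methyl group and whose carbonyl carbon is bonded to C11. C15 of the quinolinone, bonded to C11 and C14, carries a further benzene ring through C15-C10, and that ring has a chlorine on the carbon next to C12. Of the four atoms beside the axis of molecule B, C12 bears a methyl group, C13 bears a hydrogen, C14 belongs to a fused ring and C11 bears a hydrogen.

The third structure, `c1c(ccc(c1)OCc1ccc2[c:23](c1)[c:20](-[c:17]1[cH:19]ccn[c:22]1[CH3:18])[cH:24]s2)[C@@H](C#CC)Cc1[nH]nnn1`, molecule C, starts from a propynyl group on a stereocentre that also holds a tetrazolylmethyl group and a benzene ring. An ether oxygen and a methylene group lead from that ring to the benzene part of a benzothiophene. C20 of its thiophene ring, bonded to C23 and C24, carries a pyridine through C17-C20, and C22 of the pyridine is bonded to the ring nitrogen. Next to the axis of molecule C, C23 belongs to a fused ring, C24 bears a hydrogen, C22 bears a methyl group and C19 bears a hydrogen. Each shows a turn about the bond linking two aromatic rings, through the flat form. In the flat form of molecule A C6 lines up with C7, and C2 with N1. In the flat form of molecule B C14 lines up with C13, and C11 with C12. Going through the plane brings C22 of molecule C past C24 and C19 past C23.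

How do the three barriers rank?

Counting starts at the first minimum, with gas-phase electronic energy. The calculation yields a barrier of 2.2 kcal/mol for molecule A. One starting conformer of each molecule was followed. At the start the twist of one ring against the other of molecule A is about 45°, at the transition state 1°, at the end about 35°, and where C6 of molecule A passes C7, N8···H7 closes to 2.33 Å in the transition structure. The end of molecule A lies at 0.6 kcal/mol against the start, which counts as level.

The energy profile next contains a saddle point 23.2 kcal/mol above the start for molecule B. The angle between the two ring planes of molecule B reads 8° at the saddle point, against about 70° at the start and about 75° at the end. At the transition state, where C14 of molecule B meets C13, H9···H13 is down to 1.72 Å. End minus start of molecule B comes to 0.3 kcal/mol, and the two count as level.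

The last path passes over a saddle point 11.3 kcal/mol above the start for molecule C. The angle between the two ring planes of molecule C is about 70° at the start, 1° at the saddle point and about 65° at the end. At the transition state, where C22 of molecule C meets C24, H18···H24 is down to 1.96 Å. The end minus the start of molecule C comes to 0.1 kcal/mol, and the two count as level.

From the lowest barrier to the highest the order is molecule A, molecule C, molecule B. Each axis joins its own pair of rings: pyrimidine with pyrazole, quinolinone with benzene, thiophene with pyridine. These are different molecules, so a gap in barrier need not come from the axis alone. Every bond stays intact along these paths, and start and end are drawn alike. Each molecule has a single located transition state here, and others may exist. All of these energies and distances come from the same calculation. The potential imitates ωB97M-V in def2-TZVPD.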